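Question: what does the step `N#CC[N:4]=[N+:8]=[N-:1].C[C:3]#[CH:9]>>C[c:3]1[n:1][n:8][n:4](CC#N)[cH:9]1` do to its atoms, and how high is its barrier?

Answer. On the azide `N#CC[N:4]=[N+:8]=[N-:1]`, N4 carries a cyanomethyl group: a methylene carbon bonded to N4, with the cyano group attached to that carbon. The cyano group takes no part in the bonds that change. On the alkyne `C[C:3]#[CH:9]`, C3 carries a methyl group and C9 carries a hydrogen atom, so the alkyne is terminal and its two carbon atoms are different. The step drawn here, read from left to right, is a 1,3-dipolar cycloaddition of an azide to an alkyne.

The azide brings a chain of three nitrogen atoms, joined in the order N4, N8, N1. As drawn, N8 has the formal positive charge, N1 has the formal negative charge, and N4 is neutral. N4 is the one atom of the chain with a carbon substituent, while N1 is the terminal atom and bears no substituent. The alkyne brings C3 and C9, joined by the triple bond C9-C3.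

Two bonds form, each between one end of the nitrogen chain and one alkyne carbon. N4-C9 forms between the substituted nitrogen and the hydrogen-bearing carbon. N1-C3 forms between the terminal nitrogen and the methyl-bearing carbon. N8-N1 and C9-C3 both remain as bonds between the same atoms, and C9-C3 is no longer drawn as a triple bond.

The product `C[c:3]1[n:1][n:8][n:4](CC#N)[cH:9]1` contains a new five-membered ring of three nitrogen and two carbon atoms, in which N4 bears the cyanomethyl group, C3 the methyl group and C9 its hydrogen atom.

Counted from the separated molecules: electronic energies, gas phase, geometries from B3LYP-D3(BJ)/def2-SVP throughout. The barrier of this step: 14.1 kcal/mol at B3LYP-D3(BJ)/def2-SVP; 19.9 kcal/mol at ωB97M-V/def2-TZVP; the move, +5.8 kcal/mol. Of its class 131 steps are computed alike: for them that move has a median of +5.8 kcal/mol, and eight of ten lie between +5.1 kcal/mol and +6.7 kcal/mol: this step lies inside that span. A next step of this class computed alike: its barrier at B3LYP-D3(BJ)/def2-SVP plus the class's median, give or take 0.9 kcal/mol, is what to expect at ωB97M-V/def2-TZVP: it held in eight of ten or more of these steps. On this step itself 14.1 kcal/mol with the median added gives 19.9 kcal/mol, 0.0 kcal/mol from the 19.9 kcal/mol at ωB97M-V/def2-TZVP: within that allowance; with nothing added the two barriers lie 5.8 kcal/mol apart; this step is itself among the 131 steps counted.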